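In `N#Cc1cccc([C@@H:8]2[CH2:9][C:1](=O)[O:4]2)c1>>N#Cc1cccc([CH:8]=[O:4])c1.O=[C:1]=[CH2:9]`, the reacting atom C8 carries one hydrogen and a benzene ring, and that ring bears a cyano group meta to C8.

As drawn, from left to right, this step is a [2+2] cycloreversion of a beta-lactone to a ketene and a carbonyl compound.

On the left stands one molecule, `N#Cc1cccc([C@@H:8]2[CH2:9][C:1](=O)[O:4]2)c1`, whose four-membered ring contains all four reacting atoms. C8 is bonded to the ring oxygen O4 and to C9, a methylene group with two hydrogens. C9 is bonded in turn to C1, the carbonyl carbon of the lactone, which carries an exocyclic oxygen through a double bond and closes the ring through a single bond to O4. C8 is a stereocentre as drawn, and neither product has one. On the right stand two molecules. One is the aldehyde `N#Cc1cccc([CH:8]=[O:4])c1`, whose carbonyl group consists of C8 and O4. The other is the ketene `[CH2:9]=[C:1]=O`, with C9 as its methylene end and C1 as the carbon between C9 and the oxygen. No pair of atoms is newly joined in this step. Two bonds break, C9-C8 and O4-C1, and the ring is gone. C9-C1 rises to a double bond, and C8-O4 rises to a double bond.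

The energies are electronic, in the gas phase; one set of geometries, optimised at B3LYP-D3(BJ)/def2-SVP, serves both levels; a reaction energy is the difference between the separate, relaxed molecules of the two sides. This step's reaction energy is 27.1 kcal/mol at B3LYP-D3(BJ)/def2-SVP and 21.7 kcal/mol at B3LYP-D3(BJ)/def2-TZVP: the reaction energy shifts by -5.4 kcal/mol. Within the class, over 167 counted steps, the shift has its median at -5.9 kcal/mol; -7.3 kcal/mol to -5.4 kcal/mol holds eight of ten; among those counted, this step lies at the upper end of that span. On a further step of the class, take 5.9 kcal/mol off the value at B3LYP-D3(BJ)/def2-SVP, and the result estimates its reaction energy at B3LYP-D3(BJ)/def2-TZVP, with a margin of 1.4 kcal/mol (how far the span above reaches from its median); it is the shift's spread that the margin measures: how near either level comes to the true value is another matter. On this step: 27.1 kcal/mol less 5.9 kcal/mol gives 21.2 kcal/mol; the value computed at B3LYP-D3(BJ)/def2-TZVP is 21.7 kcal/mol; 0.5 kcal/mol apart, inside the margin.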